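What did the forecaster have to go on? Only the two drawn reactants, `C[NH:8][CH3:9]` and `N[N:6]=[CH2:4]`, the two drawn products, `C[N:8]=[CH2:9]` and `N[NH:6][CH3:4]`, and the list of bonds that change. No length, no energy and no bond order of the calculation was in view.

What do the drawings themselves say? H8 sits on N8 and H9 sits on C9 in the reactant amine. In the products the former H8 sits on C4 and the former H9 sits on N6. So N8-H8 breaks, C9-H9 breaks, H8-C4 forms and H9-N6 forms. C9-N8 rises to a double bond, and C4-N6 drops to a single bond. The reacting atoms N8, H8, C4, N6, H9 and C9 make a ring of six.

How high did the forecaster put the barrier? The forecaster reasoned that two strong bonds would have to stretch at once in a cyclic arrangement. It reasoned that no separation of charge would be there to help. The forecaster thought that the amino group on N6 would feed its lone pair toward C4, and it mistakenly thought that this would make C4 a poor place to receive a hydrogen from nitrogen, though such donation makes C4 more electron-rich and so better able to take a proton-like hydrogen. A high barrier was expected on that reasoning.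

What did it expect of the geometry? Both moving hydrogens were expected to sit roughly in the middle between the atom they leave and the atom they join. The forecaster pictured H9 as hydride-like, and it expected H9-N6 to be the longer of the two distances it guessed, with N8-H8 the shorter. The forecaster judged that donor side and acceptor side would differ only slightly in energy, so that the transition state should be central.

What does the saddle point look like? The calculation gives H8-C4 at 1.29 Å and H9-N6 at 1.35 Å and N8-H8 at 1.38 Å and C9-H9 at 1.32 Å at the transition state. For what follows, bond orders are Wiberg bond orders in the IAO basis and charges are IAO charges, at B3LYP-D3(BJ)/def2-SVP on the data set's geometries. On how far the four bonds have come: on average the four forming and breaking bonds stand at 52% of their change in bond order at the transition state. For the two bonds within the partners the calculation gives a bond order of 1.33 for C9-N8 and a bond order of 1.27 for C4-N6.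

How are the energies counted? Throughout, barriers are counted from the separate reactants, each as the data set optimised it on its own; unless something else is named they are given in electronic energy, in the gas phase, at B3LYP-D3/TZVP. The energies are the RGD1 data set's own, at B3LYP-D3/TZVP; the set assigned the saddle point to this reaction with a trained classifier and reports no path followed from it at a DFT level; bond orders and charges are ours, at B3LYP-D3(BJ)/def2-SVP on the data set's geometries.

How high is the barrier? The calculation gives a 48.2 kcal/mol barrier in electronic energy at B3LYP-D3/TZVP in the gas phase (above the separate reactants, each as the data set optimised it on its own).

Where do the products stand? The calculation gives a reaction energy of 6.1 kcal/mol in electronic energy at B3LYP-D3/TZVP in the gas phase (between the molecules of the two sides, each as the data set optimised it on its own). For the way back it gives a reverse barrier of 42.1 kcal/mol in electronic energy at B3LYP-D3/TZVP in the gas phase (above the separate products, each as the data set optimised it on its own).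

What became of the guess on the barrier? Here the blind forecast of 36.0 kcal/mol for the barrier in electronic energy at B3LYP-D3/TZVP in the gas phase (above the separate reactants, each as the data set optimised it on its own) came out 12.2 kcal/mol too low.

And of the guess on H9-N6? Here the blind forecast of 1.35 Å for H9-N6 at the transition state came out exactly right, which counts as a hit.

And of the guess on N8-H8? Here the forecast of 1.25 Å for N8-H8 came out 0.13 Å too short, which counts as a hit.

And of the place of the transition state? Here the blind forecast that the transition state would be central holds: the saddle point is central.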